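`CO[Si:1]C.COc1cccc([SiH3:3])c1`

Let us start with what sits on each silicon. In one partner, Si1 carries a methyl group and a methoxy group and nothing else: two bonds, and no hydrogen on it. In the other partner, Si3 carries a benzene ring and three hydrogens, one of which is named H3, which gives Si3 four bonds. The ring has a methoxy group of its own, meta to Si3.

Here is the whole change as we draw it on the board: `CO[Si:1]C.COc1cccc([SiH3:3])c1>>COc1cccc([SiH2:3][Si@H:1](C)OC)c1`.

On the right, Si1 and Si3 are bonded to each other, and the former H3 sits on Si1. So Si1-Si3 forms, Si1-H3 forms and Si3-H3 breaks: two bonds form, one breaks. Si1 then bears four different groups: the methyl group, the methoxy group, the former H3 and the silyl group around Si3. The drawing marks it as a stereocentre. Si3 keeps its ring and its two other hydrogens, and has four bonds on both sides of the arrow.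

The step drawn here, read from left to right, is an insertion of a silylene into the Si-H bond of a hydrosilane.

The atoms to watch are Si1, Si3 and H3. We read distances and bond orders at each stop on the path, and by bond order is meant the Wiberg bond order in the IAO basis. A convention before any energy appears: here the level is B3LYP-D3(BJ)/def2-SVP in the gas phase, energies are told in electronic energy and a barrier is measured from the complex of the two partners, save where something else is named.

Our opening stop looks at the distances among H3, Si1 and Si3. At 1% of the stretch of the path in which the bonds change, the electronic energy at B3LYP-D3(BJ)/def2-SVP in the gas phase is 7.6 kcal/mol above the complex of the two partners, with Si1-Si3 at 3.18 Å (bond order 0.10), Si1-H3 at 2.21 Å (0.11), Si3-H3 at 1.50 Å (0.85).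

How high is the top of this path? The calculation finds a 17.1 kcal/mol barrier at B3LYP-D3(BJ)/def2-SVP in the gas phase, in electronic energy, above the complex of the two partners. Beside it stands a 13.6 kcal/mol barrier at ωB97M-V/def2-TZVP//B3LYP-D3(BJ)/def2-SVP in the gas phase, in electronic energy, above the complex of the two partners. The path has a single stage.

Where does the transition state lie? Judged by how far the bond changes have come at the transition state, 55% on average (under 40% early, over 60% late), the transition state is central; the per cent of the stretch says where it lies on the way, which is another measure. Counted along the way, 67% of the stretch of the path in which the bonds change lies before the transition state.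

We return to Si1-Si3, Si1-H3 and Si3-H3. At 74% of the stretch of the path in which the bonds change, the electronic energy at B3LYP-D3(BJ)/def2-SVP in the gas phase is 16.2 kcal/mol above the complex of the two partners, with Si1-Si3 at 2.39 Å (bond order 0.74), Si1-H3 at 1.73 Å (0.56), Si3-H3 at 1.77 Å (0.33). The path goes on beyond the point at 74% of that stretch: the energy there is still 48.4 kcal/mol above the minimum at the product end of the path. The step has a reaction energy of -32.2 kcal/mol at B3LYP-D3(BJ)/def2-SVP in the gas phase, in electronic energy, between the minima at the two ends of the path.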